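Which bonds are made and broken in `CCC[CH2:2][CH2:5][S@+:6](C)[CH2-:9]>>C[S:6][CH3:9].CCC[CH:2]=[CH2:5]`?

The step drawn here, read from left to right, is an alpha',beta elimination of a free sulfonium ylide over five centres, the ylide carbon taking the beta hydrogen, giving an alkene and a sulfide.

H2-C9 forms, and H2-C2 and C5-S6 break. The reactant is a sulfonium ylide: S6 bears the positive formal charge and three carbons, namely a methyl group, C9 and C5 of an unbranched pentyl chain. C9 is a methylene carbon with the negative formal charge, and it ends as a methyl carbon. C5 is the methylene end of the chain at sulfur, and its neighbour C2 bears the propyl remainder of that chain. C2-C5 rises to a double bond, giving the unbranched alkene, with C5 as its terminal carbon. S6 leaves with its methyl group and C9 as dimethyl sulfide, and both products are uncharged.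

As its zero a barrier has the reactant at its lowest located minimum; every structure stays as optimised in the gas phase; a solvent model changes the energy alone; all barriers rest on electronic energies from B3LYP-D3(BJ)/def2-SVP. From the gas phase to a conductor-like polarizable continuum model of acetonitrile this step's barrier goes from 11.7 kcal/mol to 13.4 kcal/mol, and the shift is +1.7 kcal/mol. Taking the 62 counted steps of the class together, the shifts centre on a median of +1.2 kcal/mol, with eight of ten inside +0.3 kcal/mol to +2.2 kcal/mol; this step is one of the counted; it lies within that span. Turning to a further step of this class, the barrier in the gas phase plus 1.2 kcal/mol serves as the estimate of the one in the conductor-like model of acetonitrile; the margin that goes with the estimate is 1.0 kcal/mol, the farthest that the span runs from its median; the margin speaks of the shift alone and leaves open whether the continuum model is right; with 1.0 kcal/mol of margin on 1.2 kcal/mol, eight cases of ten share the sign of the shift, while its size runs from +0.3 kcal/mol to +2.2 kcal/mol: which way is settled, how far is not. On the present step 11.7 kcal/mol plus 1.2 kcal/mol comes out at 12.9 kcal/mol; the barrier computed in the conductor-like model of acetonitrile is 13.4 kcal/mol, so that 0.5 kcal/mol lies between the two, inside the margin; with nothing added the gap would be 1.7 kcal/mol. With the geometries unchanged, a better level, ωB97M-V/def2-TZVP, gives this step a gas-phase barrier of 20.7 kcal/mol.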